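Question: which bonds does the step `C[S@:3](=[O:8])[CH2:7]/[CH:5]=[CH:6]/C1CCC1>>C[S:3][O:8][C@@H:6](C1CCC1)[CH:5]=[CH2:7]` make and break, how high is its barrier, and what allowance does a next step of its class take?

C6-O8 has to be made and C7-S3 has to be broken. As drawn, from left to right, this step is a [2,3]-sigmatropic rearrangement of an allylic sulfoxide or selenoxide (the Mislow-Evans type).

The reactant is a sulfoxide whose sulfur, S3, carries three groups: a methyl group, the oxygen O8 through a double bond, and the methylene carbon C7. S3 is a stereocentre, drawn with a defined configuration. C7 and C6 are the two ends of an allyl chain with C5 at its middle, and the chain has its double bond between C5 and C6, with C7 and the cyclobutyl group drawn trans across it. C6 bears one hydrogen and that cyclobutyl group, a ring of four carbons. C5 bears one hydrogen. In the reactant O8 is bonded to S3 alone.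

The reacting atoms are S3, O8, C6, C5 and C7, and at the saddle point they form a ring of five atoms. Three further bonds change their order: C5-C7 rises to a double bond, C6-C5 drops to a single bond, and S3-O8 drops to a single bond. The methyl group and the cyclobutyl ring keep all their bonds, and no hydrogen shifts between atoms.

What is new in the product is the oxygen bridge: O8 links S3 to C6, and C6 is a new stereocentre bearing hydrogen, O8, the cyclobutyl group and a vinyl group that ends in C7.

Gas phase, electronic energies, barriers from the reactant at its lowest located minimum; the geometries come from B3LYP-D3(BJ)/def2-SVP. This step's barrier reads 12.6 kcal/mol at B3LYP-D3(BJ)/def2-SVP and 25.0 kcal/mol at ωB97M-V/def2-TZVP, a move by +12.4 kcal/mol. Of its class 99 steps are computed alike: for them that move has a median of +12.1 kcal/mol, and eight of ten lie between +7.3 kcal/mol and +13.6 kcal/mol: this step lies inside that span. The barrier at B3LYP-D3(BJ)/def2-SVP with the class's median added came within 4.8 kcal/mol of the barrier at ωB97M-V/def2-TZVP in eight of ten or more of these steps: allow for as much on a next step of the class. For this step the sum is 24.7 kcal/mol and the barrier at ωB97M-V/def2-TZVP 25.0 kcal/mol: 0.3 kcal/mol apart, within the allowance; taken as it is, the barrier at B3LYP-D3(BJ)/def2-SVP misses that at ωB97M-V/def2-TZVP by 12.4 kcal/mol; this step is one of the 99 steps counted.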